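Which bonds have to be made and broken in `C[C@@H:4]1[CH:3]=[C:7](C2OCCO2)[CH2:2][S:5]1(=O)=O>>C/[CH:4]=[CH:3]\[C:7](C1OCCO1)=[CH2:2].O=[S:5]=O`? Read the labels with me. C4-S5 and C2-S5 break, and S5 leaves with its two oxygens. What happens to the carbons left behind? C4-C3 rises to a double bond, C7-C2 rises to a double bond, and C3-C7 drops to a single bond. The five-membered ring of C4, C3, C7, C2 and S5 opens, while the methyl group on C4 and the ring with two oxygens on C7 come through unchanged.

The step drawn here, read from left to right, is a cheletropic loss of sulfur dioxide from a 3-sulfolene to a diene.

The saddle point and the minima on both sides were optimised at B3LYP-D3(BJ)/def2-SVP, and every other level you meet today is a single point on those geometries. So what do you want to ask? How high is the barrier, and how far does that number differ from level to level? For what comes next, the level is B3LYP-D3(BJ)/def2-SVP in the gas phase and the energies are given in electronic energy, unless something else is named; a barrier is counted from the reactant at its lowest located minimum.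

Take the shifts before the barriers. Begin with the level that keeps the geometry's functional and carries another basis set: in electronic energy in the gas phase, the change from B3LYP-D3(BJ)/def2-SVP to B3LYP-D3(BJ)/6-31G(d)//B3LYP-D3(BJ)/def2-SVP raises the barrier, counted from the reactant at its lowest located minimum, by 3.0 kcal/mol. Now put a second functional on that same basis set: in electronic energy in the gas phase, the change from B3LYP-D3(BJ)/def2-SVP to M06-2X/6-31G(d)//B3LYP-D3(BJ)/def2-SVP raises the barrier, counted from the reactant at its lowest located minimum, by 10.7 kcal/mol. And that second functional on a third basis set? Here, in electronic energy in the gas phase, the change from B3LYP-D3(BJ)/def2-SVP to M06-2X/def2-TZVP//B3LYP-D3(BJ)/def2-SVP raises the barrier, counted from the reactant at its lowest located minimum, by 13.1 kcal/mol. One level remains, a third functional on the geometry's own basis set. For it, in electronic energy in the gas phase, the change from B3LYP-D3(BJ)/def2-SVP to ωB97X-D/def2-SVP//B3LYP-D3(BJ)/def2-SVP raises the barrier, counted from the reactant at its lowest located minimum, by 9.6 kcal/mol.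

So how high is each barrier, taken in the same order of levels? On the geometries optimised at B3LYP-D3(BJ)/def2-SVP, the saddle point's and those of the minima on both sides, the barrier in electronic energy above the reactant at its lowest located minimum in the gas phase comes to 21.0 kcal/mol at B3LYP-D3(BJ)/def2-SVP, 24.0 kcal/mol at B3LYP-D3(BJ)/6-31G(d), 31.7 kcal/mol at M06-2X/6-31G(d), 34.1 kcal/mol at M06-2X/def2-TZVP and 30.6 kcal/mol at ωB97X-D/def2-SVP.

Turn now from the saddle point to the two sides of the step, `C[C@@H]1C=C(C2OCCO2)CS1(=O)=O` on the left, `C=C(/C=C\C)C1OCCO1` and `O=S=O` on the right. What separates them? The calculation starts from a 13.8 kcal/mol reaction energy in electronic energy between the separate, relaxed molecules of the two sides at B3LYP-D3(BJ)/def2-SVP in the gas phase. Next comes a 16.8 kcal/mol reaction energy in electronic energy between the separate, relaxed molecules of the two sides at B3LYP-D3(BJ)/6-31G(d)//B3LYP-D3(BJ)/def2-SVP in the gas phase. With the second functional you get a 21.0 kcal/mol reaction energy in electronic energy between the separate, relaxed molecules of the two sides at M06-2X/6-31G(d)//B3LYP-D3(BJ)/def2-SVP in the gas phase. The third basis set brings a 21.4 kcal/mol reaction energy in electronic energy between the separate, relaxed molecules of the two sides at M06-2X/def2-TZVP//B3LYP-D3(BJ)/def2-SVP in the gas phase. Last stands an 18.0 kcal/mol reaction energy in electronic energy between the separate, relaxed molecules of the two sides at ωB97X-D/def2-SVP//B3LYP-D3(BJ)/def2-SVP in the gas phase.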